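In `CC[C@@H]1[C@@H]([N+](=O)[O-])[C@:3]2(C)[N:1]=[N:7][C@H:2]1[N:4]=[N:6]2>>CC[C@@H]1[C@@H]([N+](=O)[O-])[C:3](C)=[N:1][N:7]=[CH:2]1.[N:4]#[N:6]`, a methyl group sits on C3, a hydrogen on C2, a nitro group on the carbon next to C3 and an ethyl group on the carbon next to C2.

The step drawn here, read from left to right, is a retro-Diels-Alder loss of dinitrogen from the bridged adduct of an azine and an alkene or allene.

The starting material `CC[C@H]1[C@H:2]2[N:7]=[N:1][C@:3](C)([N:6]=[N:4]2)[C@@H]1[N+](=O)[O-]` is bicyclic, with C3 and C2 as its bridgeheads. Three bridges join them: a nitrogen-nitrogen double bond between N1 and N7, a second one between N4 and N6, and the two carbons that carry the nitro and ethyl groups. Any two of the bridges make a six-membered ring with C3 and C2. Two bonds break, C3-N6 and N4-C2. N4 and N6 leave as dinitrogen, `[N:4]#[N:6]`, and N6-N4 rises to a triple bond. The product `CC[C@H]1[CH:2]=[N:7][N:1]=[C:3](C)[C@@H]1[N+](=O)[O-]` has one six-membered ring, made of C3, N1, N7, C2 and the two substituted carbons. C3 now bears the methyl group and C3-N1 rises to a double bond; C2 now bears its hydrogen and C2-N7 rises to a double bond; N7-N1 drops to a single bond.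

Both barriers start from the reactant at its lowest located minimum; B3LYP-D3(BJ)/def2-SVP, gas phase, is the level of geometries, harmonic frequencies and energies alike; in this class one molecule passes through the saddle point. The zero-point energy is the vibrational energy left at absolute zero; the saddle point's share less the starting point's is added to the electronic barrier. This step's barrier: 8.8 kcal/mol in electronic energy, 7.0 kcal/mol with zero-point energy; the correction is -1.8 kcal/mol. -1.9 kcal/mol is the median correction over 562 of the class's steps, and -2.0 kcal/mol to -1.7 kcal/mol holds four in five of them; the step told here lies inside that range. Once 1.9 kcal/mol was taken off, the electronic barrier came within the margin, 0.2 kcal/mol, of the barrier with zero-point energy in at least four of five counted steps; estimate a further step likewise. Applied here the rule yields 6.9 kcal/mol, the calculation 7.0 kcal/mol; that leaves 0.1 kcal/mol, which is inside the margin.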